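The bond to be broken in `CC(C)(C)[C@H:7]1[C:1](C)=[CH:2][O:3]1>>CC(C)(C)/[CH:7]=[C:1](/C)[CH:2]=[O:3]` is O3-C7. Three further bonds change as drawn: O3-C2 rises to a double bond, C1-C7 rises to a double bond, and C2-C1 drops to a single bond. The step drawn here, read from left to right, is a four-electron ring opening of a 2H-oxete.

The reactant is a four-membered ring of three carbons and one oxygen. C7 carries a tert-butyl group and a hydrogen, C1 carries a methyl group, and C2 carries a hydrogen. C7 is also a stereocentre as drawn, and in the open-chain product it is a doubly bonded carbon. This account concerns one computed path for this one step, and the structures raise several questions about it. How long is the breaking bond at the saddle point? How far have the other three bonds moved by then? Does charge gather at either end of the breaking bond? How high is the barrier, and where does the step end?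

The optimised structures show an O3-C7 distance of 1.48 Å at the reactant end of the path and an O3-C7 distance of 2.06 Å at the transition state. Charges are IAO charges and bond orders are Wiberg bond orders in the IAO basis, at B3LYP-D3(BJ)/def2-SVP. For the breaking bond, the saddle point has an O3-C7 bond order of 0.47 at the transition state, and O3-C7 stands at 52% of its change in bond order. The remaining three bonds stand at an O3-C2 bond order of 1.38, a C1-C7 bond order of 1.23 and a C2-C1 bond order of 1.48.

What happens at each end of the breaking bond? The oxygen carries -0.39 e on O3 at the reactant end of the path and -0.46 e on O3 at the transition state. The carbon carries 0.11 e on C7 at the reactant end of the path and 0.11 e on C7 at the transition state.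

Where between reactant and product does this structure lie? In the calculation, the saddle point is central. Does the path pause anywhere on its way to the open chain? The path has a single stage.

Now the energies: what follows is electronic energy at PBE0-D3(BJ)/def2-TZVP on geometries from B3LYP-D3(BJ)/def2-SVP in the gas phase wherever nothing else is named, with each barrier counted from the minimum at the reactant end of the path. The climb to the saddle point comes out as a barrier of 32.5 kcal/mol in electronic energy above the minimum at the reactant end of the path at PBE0-D3(BJ)/def2-TZVP//B3LYP-D3(BJ)/def2-SVP in the gas phase. Does a surrounding medium alter that height? For the polar case, going from the gas phase to the SMD (solvation model based on density) continuum model of acetonitrile at B3LYP-D3(BJ)/def2-SVP, in electronic energy, lowers the barrier, counted from the reactant at its lowest located minimum, by 1.1 kcal/mol. For the other medium, going from the gas phase to the SMD (solvation model based on density) continuum model of toluene at B3LYP-D3(BJ)/def2-SVP, in electronic energy, moves the barrier, counted from the reactant at its lowest located minimum, by 0.5 kcal/mol, which counts as about the same. Where, finally, does the step end? The open-chain product lies at the close of the path, with a reaction energy in electronic energy between the minima at the two ends of the path at PBE0-D3(BJ)/def2-TZVP//B3LYP-D3(BJ)/def2-SVP in the gas phase that comes to -15.2 kcal/mol.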